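`C[NH:2][O:7][CH:9](C)O`

C9-N2 and C9-O7 are the two bonds to keep your eye on in this step: `C[NH:2][O:7][CH:9](C)O>>C[N@@H+:2]([O-:7])[C@H:9](C)O`. The steps of one class all share one pattern of changing bonds between the same elements; in this step a carbon-nitrogen bond forms and a carbon-oxygen bond breaks; the members are steps that start from one molecule, taken from two public data sets and computed anew. Of a structure only the changing bonds, and which of them have an atom in common, decide on membership; 10 non-hydrogen atoms is the largest member's size.

What do you have at the start? Read the reactant as an open chain, from the methyl group on the left. That methyl group sits on N2, and N2 also carries one hydrogen. N2 is bonded to O7, and O7 is the link to C9. What else does C9 carry? You count three things: a methyl group, a hydroxy group and one hydrogen. So you are looking at one neutral molecule with no ring and no formal charge on any atom, and no second molecule takes part in the step.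

Which partner does C9 have at the other end? It has N2: C9-N2 forms and C9-O7 breaks. And what do you find in the product? N2 now bears four substituents, namely the methyl group, its hydrogen, O7 and C9, and it carries a formal positive charge. O7 is now bonded to N2 alone and carries a formal negative charge. The product is drawn with a defined configuration at both C9 and N2.

Geometries from B3LYP-D3(BJ)/def2-SVP; on them electronic energies in the gas phase, barriers from the minimum at the reactant end of the path. The barrier of this step: 73.6 kcal/mol at M06-2X/def2-TZVP; 70.9 kcal/mol at ωB97M-V/def2-TZVP; the move, -2.7 kcal/mol. Of its class 120 steps are computed alike: for them that move has a median of -2.3 kcal/mol, and eight of ten lie between -3.1 kcal/mol and -0.2 kcal/mol: this step lies inside that span. Take the barrier at M06-2X/def2-TZVP of a next step computed alike and add the median of its class; the barrier at ωB97M-V/def2-TZVP should lie within 2.1 kcal/mol of that: it held in eight of ten or more of these steps. Taken as it is, this step's barrier at M06-2X/def2-TZVP misses the one at ωB97M-V/def2-TZVP by 2.7 kcal/mol; with the median added the sum reads 71.3 kcal/mol and misses by 0.4 kcal/mol: within the allowance. This step belongs to the 120 steps counted.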